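The bonds to be made and broken can be read straight off the scheme: `C/[N+:9]([O-:6])=[CH:5]/C#N.FC(F)(F)[N:4]=[CH2:2]>>C[N:9]1[O:6][N:4](C(F)(F)F)[CH2:2][C@H:5]1C#N`. C5-C2 forms and O6-N4 forms. The new C5-C2 bond joins carbon to carbon, and the new O6-N4 bond joins oxygen to nitrogen. No drawn bond breaks outright: the double bonds C5-N9 and C2-N4 each drop to a single bond.

The step drawn here, read from left to right, is a 1,3-dipolar cycloaddition of a nitrone to an imine. This way round is one of two ways in which these two partners could add; calculation alone does not settle which way such partners take in an experiment.

On the nitrone, N9 carries the methyl group and O6, and C5 carries the cyano group and one hydrogen. On the imine, N4 carries the trifluoromethyl group, and C2 is a methylene end. The product is `C[N:9]1[O:6][N:4](C(F)(F)F)[CH2:2][C@H:5]1C#N`, and its ring has five atoms: N9, O6, N4, C2 and C5. The nitrone brings three of those ring atoms, O6, N9 and C5, and the imine brings two, N4 and C2. At the transition state the reacting atoms form a ring of five atoms, in the endo arrangement: the trifluoromethyl group on N4 points to the side of N9.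

To follow these bonds, two conventions come in. By bond order is meant the Wiberg bond order in the IAO basis, by charge the IAO charge. The setting, unless another is named: electronic energy, B3LYP-D3(BJ)/def2-SVP, the gas phase, with a barrier measured from the complex of the two partners.

The atoms to watch along the path are C5 and C2, and O6 and N4. In the calculation, the point at 3% of the stretch of the path in which the bonds change has an electronic energy at B3LYP-D3(BJ)/def2-SVP in the gas phase of 10.5 kcal/mol above the complex of the two partners, with 2.65 Å for C5-C2 (bond order 0.07), 2.59 Å for O6-N4 (0.04).

How high is the top of the climb? The climb comes out as a 26.6 kcal/mol barrier in electronic energy above the complex of the two partners at B3LYP-D3(BJ)/def2-SVP in the gas phase, set beside a 29.5 kcal/mol barrier in electronic energy above the complex of the two partners at ωB97M-V/def2-TZVP//B3LYP-D3(BJ)/def2-SVP in the gas phase.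

Where does the transition state lie? Early or late is judged here by the bond orders: on average the two forming bonds have come 49% of their way at the transition state (early under 40%, late over 60%), which makes it central; the place on the way, in per cent of the stretch, is a second measure. On that second measure, the transition state is reached at 53% of the stretch of the path in which the bonds change.

Do C5-C2 and O6-N4 change together, or one after the other? Along the path C5-C2 changes before O6-N4. C5-C2 is half changed at 46% of the stretch of the path in which the bonds change, and O6-N4 is half changed at 68% of that stretch.

Which of the two has come further at the transition state? At the transition state, O6-N4 is less advanced than C5-C2. The path has a single stage.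

Over the top, the atoms to watch are still C5 and C2, and O6 and N4. The calculation has it that the point at 73% of the stretch of the path in which the bonds change has an electronic energy at B3LYP-D3(BJ)/def2-SVP in the gas phase of 24.4 kcal/mol above the complex of the two partners, with 1.63 Å for C5-C2 (bond order 0.84), 1.96 Å for O6-N4 (0.51). From the point at 73% of that stretch the energy has 7.9 kcal/mol yet to fall to the minimum at the product end of the path. The step has a reaction energy that comes to 16.5 kcal/mol in electronic energy between the minima at the two ends of the path at B3LYP-D3(BJ)/def2-SVP in the gas phase.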